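One bond has to be made in `O=[C:6]=[CH:4]/[CH:9]=[C:3](/c1ccc(C(F)(F)F)cc1)[CH:5]=[CH2:2]>>O=[C:6]1[CH2:2][CH:5]=[C:3](c2ccc(C(F)(F)F)cc2)[CH:9]=[CH:4]1`: C6-C2 forms, joining the ketene carbon C6 to the terminal methylene carbon C2. Nothing breaks outright, but the double bonds have to shift. C4-C9 rises to a double bond and C3-C5 rises to a double bond, while C6-C4, C9-C3 and C5-C2 each drop to a single bond. The oxygen stays on C6 and the trifluoromethylphenyl group stays on C3. What comes out is a ketone with a six-membered ring. The step drawn here, read from left to right, is a six-electron ring closure of a dienylketene to a cyclohexa-2,4-dienone.

Anyone planning around this step has two plain questions. How high is the climb from the open chain to the saddle point? And when somebody quotes one barrier for it, which number do they mean, given that one saddle point can carry several?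

We need a convention to start: the level is ωB97M-V/def2-TZVP//B3LYP-D3(BJ)/def2-SVP in the gas phase and the energies are given in electronic energy, unless something else is named; a barrier is counted from the minimum at the reactant end of the path. The calculation puts the ring closure at a 10.7 kcal/mol barrier in electronic energy above the minimum at the reactant end of the path at ωB97M-V/def2-TZVP//B3LYP-D3(BJ)/def2-SVP in the gas phase.

Now walk through the kinds of energy. Next comes a 10.7 kcal/mol barrier in electronic energy with zero-point energy above the minimum at the reactant end of the path at ωB97M-V/def2-TZVP//B3LYP-D3(BJ)/def2-SVP in the gas phase.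

The enthalpy of activation is the heat that has to be put in, at constant pressure, to bring the molecule from the starting minimum to the saddle point. For this closure, enthalpy brings a 9.9 kcal/mol barrier in enthalpy above the minimum at the reactant end of the path at ωB97M-V/def2-TZVP//B3LYP-D3(BJ)/def2-SVP in the gas phase.

The step in free energy comes to an 11.8 kcal/mol barrier in free energy (harmonic, 1 atm) above the minimum at the reactant end of the path at ωB97M-V/def2-TZVP//B3LYP-D3(BJ)/def2-SVP in the gas phase. A different treatment of the low vibrations gives an 11.5 kcal/mol barrier in free energy (low modes after Grimme, 1 atm) above the minimum at the reactant end of the path at ωB97M-V/def2-TZVP//B3LYP-D3(BJ)/def2-SVP in the gas phase.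

Then the standard state. The harmonic treatment gives an 11.8 kcal/mol barrier in free energy (harmonic, 1 M) above the minimum at the reactant end of the path at ωB97M-V/def2-TZVP//B3LYP-D3(BJ)/def2-SVP in the gas phase, and the other treatment gives an 11.5 kcal/mol barrier in free energy (low modes after Grimme, 1 M) above the minimum at the reactant end of the path at ωB97M-V/def2-TZVP//B3LYP-D3(BJ)/def2-SVP in the gas phase.

Now hold the structures still and change the method. With the saddle point and the minima on both sides kept as optimised at B3LYP-D3(BJ)/def2-SVP, the barrier in electronic energy above the minimum at the reactant end of the path in the gas phase comes to 6.9 kcal/mol at B3LYP-D3(BJ)/def2-SVP, 7.8 kcal/mol at B3LYP-D3(BJ)/def2-TZVP, 6.0 kcal/mol at PBE0-D3(BJ)/def2-SVP, 6.5 kcal/mol at PBE0-D3(BJ)/def2-TZVP and 10.7 kcal/mol at ωB97M-V/def2-TZVP.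

Last comes the solvent. Going from the gas phase to a conductor-like polarizable continuum model of acetonitrile at B3LYP-D3(BJ)/def2-SVP, in electronic energy, moves the barrier, counted from the minimum at the reactant end of the path, by 0.5 kcal/mol, which counts as about the same. A second solvent is next: going from the gas phase to a conductor-like polarizable continuum model of toluene at B3LYP-D3(BJ)/def2-SVP, in electronic energy, moves the barrier, counted from the minimum at the reactant end of the path, by 0.3 kcal/mol, which counts as about the same.

The ring closure ends with a reaction energy of -27.8 kcal/mol in electronic energy between the minima at the two ends of the path at B3LYP-D3(BJ)/def2-SVP in the gas phase. The same path shows a reaction energy of -28.5 kcal/mol in electronic energy between the minima at the two ends of the path at ωB97M-V/def2-TZVP//B3LYP-D3(BJ)/def2-SVP in the gas phase.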